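Look at what sits on the reacting atoms in `C/[CH:8]=[S+:6]/[O-:7].O=C(c1ccco1)[CH:1]=[CH2:9]>>C[C@@H:8]1[S:6][O:7][C@H:1](C(=O)c2ccco2)[CH2:9]1`. In the sulfine, C8 carries a methyl group and one hydrogen, and it is doubly bonded to S6. S6 carries O7 and a formal positive charge, and O7 carries a formal negative charge and has S6 as its one neighbour. In the alkene, C9 is a bare methylene end with two hydrogens. C1 carries one hydrogen and a ketone carbonyl group, and the other side of that carbonyl is a furan ring, joined through the ring carbon next to the furan oxygen. The carbonyl carbon is thus the direct neighbour of C1, and the ketone with its furan ring is the one substituent on the alkene.

As drawn, from left to right, this step is a 1,3-dipolar cycloaddition of a sulfine (a thiocarbonyl oxide) to an alkene.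

Two new bonds form, and both run between the two molecules. C8 of the sulfine joins C9 of the alkene, and O7 of the sulfine joins C1. The carbon with the methyl group thus ends up on the methylene end, and the oxygen ends up on the carbon with the ketone. C8-S6 drops to a single bond. C9-C1 drops to a single bond as well. S6 stays joined to O7, and the two formal charges are gone from the drawn product.

The product is a saturated five-membered ring that holds sulfur and oxygen side by side. The walk round it runs C8, S6, O7, C1, C9 and back to C8. The methyl group stays on C8, now a ring carbon with one hydrogen. C1 keeps its hydrogen and its ketone side chain, and O7 now stands on it. C9 is the ring methylene between C1 and C8. The ketone and the furan ring come through with their drawn bonds as they were. As drawn, C8 and C1 are both stereocentres in the product. At the saddle point the reacting atoms form a ring of five atoms, and the calculated geometry is endo, with the ketone carbonyl group s-trans to the reacting C9-C1 double bond.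

How far a bond has come means the share that it has made of its change in Wiberg bond order between the path's two ends; energies are electronic, at B3LYP-D3(BJ)/def2-SVP, in the gas phase, counted from the complex of the two partners. The barrier comes to 12.4 kcal/mol, the reaction energy to -35.0 kcal/mol. The saddle point has C8-C9 at 2.12 Å (bond order 0.43) and O7-C1 at 2.30 Å (bond order 0.24). 34%: so far, on the mean, the two forming bonds have come at the saddle point; over 299 steps of the class, computed alike, the median is 37%, and the middle eight tenths run from 33% to 39%: this step lies at the lower edge of that span. Up to a reaction energy of -30.6 kcal/mol, their median, these steps make up the more downhill half, with saddle points at a median of 36%; the other half at 38%: in this class the bonds have come less far at the saddle points of the more downhill steps; this step is of the more downhill half. Beside two other classes computed alike, from the most downhill on, each with its median reaction energy and the median of how far the bonds have come at its saddle points: an epoxidation of an alkene by a peracid (the Prilezhaev reaction), 120 steps: -52.6 kcal/mol, 28%; this step's class, 299 steps: -30.6 kcal/mol, 37%; a [2+2] cycloreversion of a beta-lactam to an alkene and an isocyanate, 34 steps: +13.8 kcal/mol, 66%. The def2-SVP basis is too small for the bonds of oxidised sulfur. With the geometries unchanged, a better level, ωB97M-V/def2-TZVP, gives this step a barrier of 21.0 kcal/mol and a reaction energy of -30.2 kcal/mol. At ωB97M-V/def2-TZVP the median reaction energy for this step's class would be about -27 kcal/mol in place of -30.6 kcal/mol.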